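Question: for the ring opening of `[H]/[N:6]=[C:7](\N)[CH:3]1C(=C)[CH:5]1[OH:2]` to `C=C(C=O)C=C(N)N`, describe the step and state how its barrier and reaction energy come out at each level applied to it.

Answer. At the saddle point the reacting atoms form a ring of six: H2, O2, C5, C3, C7 and N6. The labelled reaction is `[H]/[N:6]=[C:7](\N)[CH:3]1C(=C)[CH:5]1[OH:2]>>C=C([CH:5]=[O:2])[CH:3]=[C:7](N)[NH2:6]`. In the reactant, O2 carries H2 and sits on C5, a carbon of the three-membered ring. C3 is the neighbouring carbon of that ring and bears the amidine carbon C7, to which the imine nitrogen N6 is doubly bonded. Going round these atoms, the changes can be read from the drawn structures. O2-H2 breaks and N6-H2 forms, so the proton passes from oxygen to nitrogen. C5-C3 breaks, which opens the small carbon ring. C5-O2 rises to a double bond and gives the aldehyde group. C7-C3 rises to a double bond, while C7-N6 drops to a single bond, so that the product carries two amino groups on C7.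

What remains open is a matter of energy. How high is the barrier, how large is the reaction energy, and how do these numbers differ among the levels? A convention comes ahead of any value: unless something else is named, an energy here is an electronic energy at B3LYP-D3(BJ)/def2-SVP in the gas phase, and a barrier is counted from the minimum at the reactant end of the path. The saddle point and the minima on both sides were optimised at B3LYP-D3(BJ)/def2-SVP; each other level is a single point on those geometries.

For the geometry's own level the calculation finds a 7.4 kcal/mol barrier in electronic energy above the minimum at the reactant end of the path at B3LYP-D3(BJ)/def2-SVP in the gas phase. The accompanying value for the whole step is a reaction energy of -29.0 kcal/mol in electronic energy between the minima at the two ends of the path at B3LYP-D3(BJ)/def2-SVP in the gas phase.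

Next in line is the same level without the dispersion term, with a 7.3 kcal/mol barrier in electronic energy above the minimum at the reactant end of the path at B3LYP/def2-SVP//B3LYP-D3(BJ)/def2-SVP in the gas phase. As for the shift, going from B3LYP-D3(BJ)/def2-SVP to B3LYP/def2-SVP//B3LYP-D3(BJ)/def2-SVP, in electronic energy in the gas phase, moves the barrier, counted from the minimum at the reactant end of the path, by 0.1 kcal/mol, which counts as about the same. Between the two ends of the path the result is a reaction energy of -28.8 kcal/mol in electronic energy between the minima at the two ends of the path at B3LYP/def2-SVP//B3LYP-D3(BJ)/def2-SVP in the gas phase.

The remaining level yields a 10.2 kcal/mol barrier in electronic energy above the minimum at the reactant end of the path at M06-2X/def2-TZVP//B3LYP-D3(BJ)/def2-SVP in the gas phase. For the step as a whole it comes with a reaction energy of -23.2 kcal/mol in electronic energy between the minima at the two ends of the path at M06-2X/def2-TZVP//B3LYP-D3(BJ)/def2-SVP in the gas phase. Against the geometry's own level, going from B3LYP-D3(BJ)/def2-SVP to M06-2X/def2-TZVP//B3LYP-D3(BJ)/def2-SVP, in electronic energy in the gas phase, raises the barrier, counted from the minimum at the reactant end of the path, by 2.9 kcal/mol.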